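The forecaster's first thought fell on the five-membered ring in this step: `CC(=O)[C:2]1=[C:9](F)[C:7](=[O:4])[C:3](=[O:5])[O:1]1>>CC(=O)[C:2]([C:9](F)=[C:7]=[O:4])=[O:1].[C-:3]#[O+:5]`. As drawn, from left to right, this step is a loss of carbon monoxide from a furan-2,3-dione to an alpha-oxoketene.

The ring runs through O1, C2, C9, C7 and C3. C2 carries the acetyl group and C9 carries the fluorine, while C7 and C3 carry the carbonyl oxygens O4 and O5. The drawing breaks O1-C3 and C3-C7, so C3 departs with O5 as carbon monoxide. In the chain that remains, O1-C2 rises to a double bond, C7-C9 rises to a double bond and C9-C2 drops to a single bond. O1 thereby becomes a carbonyl oxygen on C2, and C7 becomes the central carbon of a ketene.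

The forecaster reasoned that the two breaks would run in one uneven motion. It argued that the adjacent carbonyl groups would make the ring carbon a natural leaving fragment. The forecaster judged the triple bond of the departing fragment to be the driving force. It reasoned that C3-C7 would be the leading coordinate. It thought this the weaker of the two bonds because it joined two carbonyl carbons. The forecaster expected O5 to stabilise the lone pair developing on C3 once that bond stretched. It assumed that O1-C3 would stay partly intact and would be cut only as the ketene and the new carbonyl at O1 finished forming. The forecaster reasoned that the fluorine on C9 and the acetyl group on C2 would extend the conjugation of the forming ketene and would lower the barrier relative to a bare parent ring. It thought the fluorine would also slightly destabilise the ketene terminus. At the transition state the forecaster expected C3-C7 to be clearly stretched, and it expected O1-C3 to be elongated to a lesser degree. Those two motions should place the transition state near the middle of the path.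

The calculation can now speak to these items one at a time, energies first. Here the level is ωB97M-V/def2-TZVP//B3LYP-D3(BJ)/def2-SVP in the gas phase, energies are told in enthalpy and a barrier is measured from the minimum at the reactant end of the path, save where something else is named. Between the two ends of the step lies a reaction energy that comes to 18.0 kcal/mol between the minima at the two ends of the path, in enthalpy at ωB97M-V/def2-TZVP//B3LYP-D3(BJ)/def2-SVP in the gas phase. For a continuum around the molecule, the barrier, counted from the reactant at its lowest located minimum, rises by 2.4 kcal/mol on the way from the gas phase into the SMD (solvation model based on density) continuum model of toluene, at B3LYP-D3(BJ)/def2-SVP, in electronic energy. In the companion treatment, the barrier, counted from the reactant at its lowest located minimum, rises by 3.9 kcal/mol on the way from the gas phase into the SMD (solvation model based on density) continuum model of acetonitrile, at B3LYP-D3(BJ)/def2-SVP, in electronic energy. Across the functionals and basis sets, the barrier in enthalpy above the minimum at the reactant end of the path in the gas phase, always with the saddle point and the minima on both sides as optimised at B3LYP-D3(BJ)/def2-SVP, comes to 30.9 kcal/mol at B3LYP-D3(BJ)/def2-SVP, 34.5 kcal/mol at PBE0-D3(BJ)/def2-TZVP, 36.3 kcal/mol at ωB97X-D/def2-SVP, 31.7 kcal/mol at ωB97X-D/def2-TZVP and 29.4 kcal/mol at ωB97M-V/def2-TZVP. The blind forecast of 31.0 kcal/mol for the barrier in enthalpy above the minimum at the reactant end of the path at ωB97M-V/def2-TZVP//B3LYP-D3(BJ)/def2-SVP in the gas phase lies 1.6 kcal/mol over the calculated value and counts as a hit.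

The geometry of the saddle point comes next, beginning with the carbon-oxygen bond of the ring. The reactant has O1-C3 measuring 1.39 Å at the reactant end of the path. The optimised saddle point has O1-C3 measuring 2.20 Å at the transition state. The forecast of 1.72 Å for O1-C3 is 0.48 Å shorter than the calculated value.

For the carbon-carbon bond of the ring, the reactant has C3-C7 measuring 1.56 Å at the reactant end of the path. The optimised saddle point has C3-C7 measuring 2.13 Å at the transition state. The forecast of 2.05 Å for C3-C7 is 0.08 Å shorter than the calculated value and counts as a hit.

The electronic description of the same structure completes the account. The bond orders are of Wiberg's kind, in the IAO basis and the charges are IAO charges, at B3LYP-D3(BJ)/def2-SVP. The two breaking bonds appear as O1-C3 with a bond order of 0.17 at the transition state and C3-C7 with a bond order of 0.32. In the departing fragment the calculation has C3-O5 with a bond order of 2.44. The remaining chain carries O1-C2 with a bond order of 1.62, C7-C9 with a bond order of 1.40 and C9-C2 with a bond order of 1.18.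

On the departing carbon the calculation has a charge of 0.47 e on C3 at the reactant end of the path and a charge of 0.27 e on C3 at the transition state. The ring oxygen carries a charge of -0.31 e on O1 at the reactant end of the path and a charge of -0.41 e on O1 at the transition state.

What remains is the course of the two cleavages. The path runs in one stage, and along the path O1-C3 changes before C3-C7. O1-C3 has made 84% of its change in bond order at the transition state, and C3-C7 has made 64% of its change in bond order. The forecast that C3-C7 would break ahead of O1-C3 does not hold. The pair runs with a synchronicity of 0.86 at the transition state. The two breaking bonds have made 74% of their change in bond order on average at the transition state. Now the place of the saddle point on the path. The blind forecast that the transition state would be central does not hold: this is a late transition state.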